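Let us start with the bonds to be made and broken, and for that you need the step in front of you: `C[Si:8]Cl.FC(F)(F)c1ccc([SiH3:7])cc1>>C[Si@H:8](Cl)[SiH2:7]c1ccc(C(F)(F)F)cc1`. Si8-Si7 forms, Si8-H7 forms, and Si7-H7 breaks. The step drawn here, read from left to right, is an insertion of a silylene into the Si-H bond of a hydrosilane. The silylene in this step bears a chlorine atom on its silicon.

What sits on each silicon? On the left, Si8 carries a methyl group and a chlorine atom; on the right, it carries these two plus Si7 and H7. Si7 begins with three hydrogens, H7 among them, and a benzene ring that bears the trifluoromethyl group at the opposite ring position. It ends with two hydrogens, that same ring and Si8.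

So what is open? How high is the saddle point between the two ends? When somebody tells you "the barrier", which kind of energy do they mean, and how far apart do the kinds lie? And where does the step end?

You need one convention before any number: what follows is electronic energy at ωB97M-V/def2-TZVP on geometries from B3LYP-D3(BJ)/def2-SVP in the gas phase wherever nothing else is named, with each barrier counted from the complex of the two partners. On that footing, the calculation finds a barrier of 10.9 kcal/mol at ωB97M-V/def2-TZVP//B3LYP-D3(BJ)/def2-SVP in the gas phase, in electronic energy, above the complex of the two partners. Keep this number in mind, because every other one today is a variation on it.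

What is the next kind of energy along the way? With zero-point energy counted, the step has a barrier of 10.6 kcal/mol at ωB97M-V/def2-TZVP//B3LYP-D3(BJ)/def2-SVP in the gas phase, in electronic energy with zero-point energy, above the complex of the two partners.

Now for enthalpy, and you should be clear what the word means here. The enthalpy of activation is the difference in enthalpy between the saddle point and the starting complex, each taken with its vibrational and thermal energy on top of its electronic energy. For this step, that comes to a barrier of 9.8 kcal/mol at ωB97M-V/def2-TZVP//B3LYP-D3(BJ)/def2-SVP in the gas phase, in enthalpy, above the complex of the two partners.

The harmonic treatment yields a barrier of 11.0 kcal/mol at ωB97M-V/def2-TZVP//B3LYP-D3(BJ)/def2-SVP in the gas phase, in free energy (harmonic, 1 atm), above the complex of the two partners. What about the low modes? Treated after Grimme, they lead to a barrier of 11.3 kcal/mol at ωB97M-V/def2-TZVP//B3LYP-D3(BJ)/def2-SVP in the gas phase, in free energy (low modes after Grimme, 1 atm), above the complex of the two partners.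

One switch remains, the standard state. Back in the harmonic treatment, the step now shows a barrier of 11.0 kcal/mol at ωB97M-V/def2-TZVP//B3LYP-D3(BJ)/def2-SVP in the gas phase, in free energy (harmonic, 1 M), above the complex of the two partners. With the low modes after Grimme, you get a barrier of 11.3 kcal/mol at ωB97M-V/def2-TZVP//B3LYP-D3(BJ)/def2-SVP in the gas phase, in free energy (low modes after Grimme, 1 M), above the complex of the two partners.

Where does the step lead?

The calculation reaches a -33.3 kcal/mol reaction energy at B3LYP-D3(BJ)/def2-SVP in the gas phase, in electronic energy, between the minima at the two ends of the path.

The path ends with a -35.6 kcal/mol reaction energy at ωB97M-V/def2-TZVP//B3LYP-D3(BJ)/def2-SVP in the gas phase, in electronic energy, between the minima at the two ends of the path.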